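Which bonds have to be made and broken, named by their atom labels, in `[CH3:8][OH:4].CC(C)(OC(F)(F)F)[CH:2]=[O:3]>>[CH2:8]=[O:4].CC(C)(OC(F)(F)F)[CH2:2][OH:3]`?

As drawn, from left to right, this step is an uncatalysed transfer of two hydrogens from an alcohol to a carbonyl group.

What does the alcohol give up? The alcohol is methanol, `[CH3:8][OH:4]`. H8-C8 breaks at its carbon, and O4-H4 breaks at its oxygen.

Where do these two hydrogens go? H8 passes to C2, the carbonyl carbon of the aldehyde `CC(C)([CH:2]=[O:3])OC(F)(F)F`, and H8-C2 forms. H4 passes to O3, the carbonyl oxygen of the same molecule, and H4-O3 forms.

What becomes of the two carbon-oxygen bonds? C8-O4 rises to a double bond, and methanol becomes formaldehyde, `C=O`. C2-O3 drops to a single bond, and the aldehyde becomes the alcohol `CC(C)(CO)OC(F)(F)F`.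

What sits at the two reacting carbons? C8 bears two further hydrogens beside H8. C2 bears one further hydrogen and one carbon neighbour, and that neighbour carries two methyl groups and the oxygen of a trifluoromethoxy group.

Nothing was optimised in a solvent model: the gas-phase geometries are kept, and the energy in such a model is computed on them as they are; as its zero a barrier has the separated molecules; the level is B3LYP-D3(BJ)/def2-SVP throughout, and the kind of energy is electronic.

The barrier of this step is 22.0 kcal/mol in a conductor-like polarizable continuum model of acetonitrile, 21.2 kcal/mol in the SMD (solvation model based on density) continuum model of acetonitrile; the shift with the change of model is -0.8 kcal/mol.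

In the class as counted, 249 steps, the median of the shifts is -0.8 kcal/mol, and -1.0 kcal/mol to -0.5 kcal/mol is the span of eight in ten; this step belongs to those counted and lies within that span.

If a further step of this class is in question, take 0.8 kcal/mol off the value in the conductor-like model of acetonitrile, and the result estimates that step's barrier in the SMD model of acetonitrile, plus or minus 0.3 kcal/mol (so far does the span reach from its median); the margin speaks of the shift alone and leaves open whether either model is right.

For the step at hand, 22.0 kcal/mol less 0.8 kcal/mol gives 21.2 kcal/mol, the very value computed in the SMD model of acetonitrile, to the tenth; had nothing been taken off, 0.8 kcal/mol would lie between the two. On the same geometries the more reliable ωB97M-V/def2-TZVP puts this step's gas-phase barrier 9.4 kcal/mol higher than B3LYP-D3(BJ)/def2-SVP does.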